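`c1ccc([C:5](=[O:8])[SiH3:3])cc1`

A phenyl ring, a doubly bonded oxygen O8 and a silyl group sit on C5 in the reaction as drawn, `c1ccc([C:5](=[O:8])[SiH3:3])cc1>>c1ccc([C:5][O:8][SiH3:3])cc1`. The silyl group is Si3 with its three hydrogens. As drawn, from left to right, this step is a 1,2-shift of silicon from carbon to oxygen in an acylsilane.

What is the molecule on the left? It is the acylsilane that carries a benzoyl group on silicon; C5 is its carbonyl carbon, and O8 has C5 as its one partner.

What stands on the right? A carbene: C5 holds two bonds, one to the phenyl ring and one to O8, and it carries no hydrogen. O8 stands between C5 and Si3 as a bridging oxygen.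

Which bonds differ between the two sides? Si3-O8 is the new bond, and Si3-C5 breaks. C5-O8 drops to a single bond.

The geometries come from B3LYP-D3(BJ)/def2-SVP and stay the same at both levels; reaction energies are differences between the reactant and the product, each at its lowest located minimum; electronic energies in the gas phase are used throughout. The reaction energy of this step is 32.9 kcal/mol at B3LYP-D3(BJ)/def2-SVP, 29.0 kcal/mol at B3LYP-D3(BJ)/def2-TZVP: the reaction energy shifts by -3.9 kcal/mol. For this class (105 counted steps), the median shift is -3.7 kcal/mol and eight of ten fall between -4.2 kcal/mol and -3.3 kcal/mol; among those counted, this step lies inside that span. For a further step of this class, the class's rule gives that step's reaction energy at B3LYP-D3(BJ)/def2-TZVP as the one at B3LYP-D3(BJ)/def2-SVP less 3.7 kcal/mol, usually to within 0.5 kcal/mol (how far that span reaches from its median); such a margin covers the move from one level to the other and says nothing of the error left at the second. Worked on this step, 32.9 kcal/mol less 3.7 kcal/mol makes 29.2 kcal/mol; the value computed at B3LYP-D3(BJ)/def2-TZVP is 29.0 kcal/mol; the difference, 0.2 kcal/mol, is inside the margin.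

How often such an estimate holds was counted on some computed cases of the class; for further cases it may hold less often.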